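In `C[C:5](=O)[C@@:1]1(C)[CH:7]=[CH:2][C:4](c2ccc(F)cc2)=[CH:8]1>>C[C:5](=O)[C@H:8]1[C:1](C)=[CH:7][CH:2]=[C:4]1c1ccc(F)cc1` the bond C5-C8 has to be made and the bond C5-C1 has to be broken. The step drawn here, read from left to right, is a [1,5]-sigmatropic shift of an acyl group around a cyclopentadiene ring.

What does the reactant hold? It is a five-membered carbon ring, with C1, C7, C2, C4 and C8 in that sequence around it. C1 is its one saturated ring atom. It bears a methyl group and an acetyl group, whose carbonyl carbon is C5, and with four different neighbours it is a stereocentre. The ring has two double bonds, C2-C7 and C8-C4, and the single bond C4-C2 joins them.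

What sits at the other reacting atoms? C8 carries one hydrogen and is a ring neighbour of C1, so the acetyl group ends on a carbon adjacent to the one it leaves. C4, the other ring neighbour of C8, carries a para-fluorophenyl group. C7 and C2 carry one hydrogen each. C5 keeps its oxygen and its methyl group throughout.

Which ring bonds change in the same step? C1-C7 rises to a double bond, and C4-C2 rises to a double bond. C8-C4 drops to a single bond, and C2-C7 drops to a single bond.

What is new in the product, `C[C:5](=O)[C@H:8]1[C:1](C)=[CH:7][CH:2]=[C:4]1c1ccc(F)cc1`? The saturated ring atom is now C8, which bears the acetyl group and its hydrogen and is the new stereocentre. C1, with its methyl group, is now a doubly bonded ring carbon.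

Electronic energies in the gas phase, barriers from the reactant at its lowest located minimum; both levels on geometries from B3LYP-D3(BJ)/def2-SVP. 24.8 kcal/mol at B3LYP/def2-SVP, 25.1 kcal/mol at B3LYP-D3(BJ)/def2-SVP: this step's barrier moves by +0.3 kcal/mol between the two. Eight of ten of the 136 steps of its class computed alike show a move between -0.3 kcal/mol and +1.2 kcal/mol, with a median of +0.4 kcal/mol: this step lies inside that span. A small median move, +0.4 kcal/mol: what counts on a next step of this class computed alike is the allowance, 0.8 kcal/mol around the barrier at B3LYP/def2-SVP with the median added: it held in eight of ten or more of these steps. This step's own sum, 25.2 kcal/mol, misses its barrier at B3LYP-D3(BJ)/def2-SVP by 0.1 kcal/mol: within the allowance; without the median added the miss is 0.3 kcal/mol; this step is itself among the 136 steps counted.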